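Look at the starting molecule with me, `O=C/[C:7](=[N:5]/[H])[O:2][CH:8]=O`, and read off what sits where. C7 is the centre of things. It carries an aldehyde group, it is doubly bonded to N5, and it is singly bonded to O2. N5 bears one hydrogen, H5. O2 leads on to C8, and C8 is a formyl carbon with a carbonyl oxygen and one hydrogen, H8. Now look at the products: `[H][H]`, `[N:5]#[C:7]C=O` and `O=[C:8]=[O:2]`. Which bonds must change to get there? H5-H8 forms. C8-H8 breaks, C7-O2 breaks and N5-H5 breaks. Follow the chain H5, N5, C7, O2, C8, H8 and you see that joining its two ends makes a ring of six atoms out of the reacting atoms, and that is the shape of the transition state.

What would you say about this step with nothing but the drawing? A forecaster tried exactly that. The forecaster reasoned that pairing two hydrogens across such a ring would be costly, since both would have to come within bonding distance while their parent bonds were still largely intact. It reasoned that the aldehyde group beside C7 would pull electron density from the imine, so that the barrier should stay high. On the sequence, the forecaster expected the stretch of C7-O2 to come ahead of the pairing of the hydrogens. It thought that the lengthening would make H8 more like a hydride and H5 more acidic, and that only then would the two hydrogens combine. From this the forecaster pictured one transition state but two recognisable stages. The forecaster judged that the transition state should be central, since the heavy atoms would have loosened while the hydrogen pairing would only be starting.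

Now to the calculation, and two conventions come before anything else. On energies, unless something else is named, an energy here is an electronic energy at B3LYP-D3(BJ)/def2-SVP in the gas phase, and a barrier is counted from the minimum at the reactant end of the path. On bonds, bond orders are Wiberg bond orders in the IAO basis.

Walk along the path from the reactant end. Where do you look at the start? Keep one eye on the link between C7 and O2 and the other on the two hydrogens: 24% into the stretch of the path in which the bonds change, the electronic energy at B3LYP-D3(BJ)/def2-SVP in the gas phase stands at 31.3 kcal/mol above the minimum at the reactant end of the path; H5-H8 is 1.56 Å long (bond order 0.03), C8-H8 is 1.14 Å long (0.86), C7-O2 is 1.85 Å long (0.62), N5-H5 is 1.03 Å long (0.84).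

Where does the top lie? In the calculation the transition state lies at 59% of the stretch of the path in which the bonds change. On its position, the blind forecast that the transition state would be central holds: judged by how far the bond changes have come, the transition state is central. How high is it? At the summit you find a barrier in electronic energy above the minimum at the reactant end of the path at B3LYP-D3(BJ)/def2-SVP in the gas phase that comes to 52.1 kcal/mol. A single-point energy on the same geometry yields a barrier in electronic energy above the minimum at the reactant end of the path at ωB97M-V/def2-TZVP//B3LYP-D3(BJ)/def2-SVP in the gas phase that comes to 57.8 kcal/mol. As to the height, the blind forecast of 58.0 kcal/mol for the barrier in electronic energy above the minimum at the reactant end of the path at B3LYP-D3(BJ)/def2-SVP in the gas phase lies 5.9 kcal/mol over the calculated value.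

What is there to see past the top? Look at the same four bonds again, and above all at the pair of hydrogens: 76% into the stretch of the path in which the bonds change, the electronic energy at B3LYP-D3(BJ)/def2-SVP in the gas phase stands at 41.6 kcal/mol above the minimum at the reactant end of the path; H5-H8 is 0.79 Å long (bond order 0.73), C8-H8 is 1.67 Å long (0.15), C7-O2 is 2.17 Å long (0.09), N5-H5 is 1.58 Å long (0.15).

Do the bonds go one after the other? For the oxygen link, C7-O2 reaches half of its change at 41% of the stretch of the path in which the bonds change. For the new bond between the hydrogens, H5-H8 reaches half of its change at 64% of that stretch. The two bonds that give up those hydrogens can be asked about as a pair: along the path N5-H5 and C8-H8 change together. Concerning the sequence, the blind forecast that C7-O2 would change before H5-H8 along the path holds: along the path C7-O2 changes before H5-H8. The forecast that the path would run in two stages does not hold: along the path the bonds change in one stage.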